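`COC(=O)[C:2]1=[C:8](c2ccc(Cl)cc2)[C@H:7]2O[C@@H:3]1[CH:1]=[CH:4]2`

The bonds to settle are C7-C8 and C3-C2, and the reaction as drawn is `COC(=O)[C:2]1=[C:8](c2ccc(Cl)cc2)[C@H:7]2O[C@@H:3]1[CH:1]=[CH:4]2>>COC(=O)[C:2]#[C:8]c1ccc(Cl)cc1.o1[cH:7][cH:4][cH:1][cH:3]1`. As drawn, from left to right, this step is a retro-Diels-Alder loss of an alkyne from a 7-oxanorbornadiene to a furan.

On the left stands one molecule, `COC(=O)[C:2]1=[C:8](c2ccc(Cl)cc2)[C@@H:7]2[CH:4]=[CH:1][C@H:3]1O2`. It is a bicycle: a six-membered carbon ring spanned by one oxygen bridge. The ring holds two carbon-carbon double bonds, one between C2 and C8 and the other between C1 and C4. C7 and C3 are the bridgeheads, and each carries one hydrogen and a bond to the bridging oxygen. C2 carries the methyl ester group, and C8 carries the para-chlorophenyl group. C1 and C4 carry one hydrogen each.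

On the right stand two separate molecules. One is `COC(=O)C#Cc1ccc(Cl)cc1`, an alkyne with the ester group on one end and the para-chlorophenyl group on the other. The other is `c1ccoc1`, furan, a five-membered ring of four carbons and one oxygen.

C7-C8 breaks, and C3-C2 breaks. These two bonds are gone on the product side, and they are the only links between the two halves of the bicycle. No pair of atoms is joined on the right that was unjoined on the left. What is new on the product side lies in bonds already present. C2-C8 rises to a triple bond. C7-C4 rises to a double bond, and C1-C3 rises to a double bond. C4-C1 drops to a single bond.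

Both levels are run on one set of geometries, from B3LYP-D3(BJ)/def2-SVP; reaction energies are differences between the separate, relaxed molecules of the two sides; all energies are electronic energies in the gas phase. For this step the calculation gives a reaction energy of 14.4 kcal/mol at M06-2X/def2-TZVP and of 19.5 kcal/mol at ωB97M-V/def2-TZVP: the reaction energy shifts by +5.1 kcal/mol. For this class (242 counted steps), the median shift is +4.5 kcal/mol and eight of ten fall between +3.7 kcal/mol and +5.5 kcal/mol; this step is among those counted and lies inside that span. On a further step of the class, add 4.5 kcal/mol to the value at M06-2X/def2-TZVP, and the result estimates that step's reaction energy at ωB97M-V/def2-TZVP, give or take 1.0 kcal/mol (how far that span reaches from its median); the margin is on the shift between the two levels alone, not on how accurate either level is. On this step: 14.4 kcal/mol plus 4.5 kcal/mol gives 18.9 kcal/mol; the calculation at ωB97M-V/def2-TZVP has 19.5 kcal/mol, 0.6 kcal/mol away, inside the margin.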